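`CC(=O)[CH:9]=[N+:5]=[N-:3].COC[C:2]#[CH:1]>>COC[C:2]1=[CH:1][N:3]=[N:5][C@H:9]1C(C)=O`

`c1ccc([CH:9]=[N+:5]=[N-:3])cc1.COC[C:2]#[CH:1]>>COC[C:2]1=[CH:1][N:3]=[N:5][C@H:9]1c1ccccc1`

The two reactions drawn here belong to one class: read from left to right, each is a 1,3-dipolar cycloaddition of a diazo compound to an alkyne.

The alkyne is the same in both reactions: a terminal triple bond between C1, which carries hydrogen, and C2, which carries a methoxymethyl group. The reacting chain of the other partner is also the same: C9, N5 and N3 stand in a row, with one hydrogen on C9, a positive formal charge on N5 and a negative formal charge on N3. Two new bonds form, C9-C2 and N3-C1, and these close a ring. No atom leaves and no connection between atoms breaks; C9-N5 drops to a single bond, and the triple bond C2-C1 drops to a double bond. The one group that is changed sits on C9, an atom that gains a bond. The acetyl member starts from diazoacetone, with the carbonyl carbon of an acetyl group on C9, and the phenyl member starts from phenyldiazomethane, with a ring carbon of a phenyl group on C9. Each product is a neutral five-membered ring of C9, C2, C1, N3 and N5, with a double bond between N3 and N5. In it, C9 is a saturated ring carbon holding hydrogen and the acetyl or phenyl group, drawn as one stereoisomer.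

All barriers here are electronic energies in the gas phase; gaps of 1.0 kcal/mol or less are left uncalled; both members' barriers are counted from the separated molecules; no structure is optimised anew for either level: the geometries are those of B3LYP-D3(BJ)/def2-SVP. At B3LYP-D3(BJ)/def2-SVP the calculation gives 13.5 kcal/mol for the acetyl member and 8.8 kcal/mol for the phenyl member; the phenyl member's is the lower by 4.7 kcal/mol. At ωB97M-V/def2-TZVP, the acetyl member has a barrier of 17.7 kcal/mol and the phenyl member one of 13.1 kcal/mol; the phenyl member's is the lower by 4.6 kcal/mol. Set against B3LYP-D3(BJ)/def2-SVP, ωB97M-V/def2-TZVP moves the acetyl member's barrier by +4.2 kcal/mol and the phenyl member's by +4.3 kcal/mol; the gap, the phenyl member's barrier less the acetyl member's, goes from -4.7 kcal/mol to -4.6 kcal/mol: a move of 0.1 kcal/mol. Across 407 counted pairs of 380 reactions in this class, the sizes of the moves have these medians: 3.6 kcal/mol for a barrier, 0.4 kcal/mol for a gap; for eight of ten gaps the move is 1.1 kcal/mol or less; 282 of the pairs have a gap that is called at B3LYP-D3(BJ)/def2-SVP: at ωB97M-V/def2-TZVP the order is kept in 258 of these, turned round in 5 and too close to call in 19; this pair is among those counted. For a further pair of this class, the gap at ωB97M-V/def2-TZVP is usually found within 1.1 kcal/mol of the gap at B3LYP-D3(BJ)/def2-SVP; a barrier by itself moves by 3.6 kcal/mol in the median, at least twice as far as a gap (0.4 kcal/mol); these numbers leave aside how near either level comes to the truth. Here the gap moves by 0.1 kcal/mol, which is within the allowance of 1.1 kcal/mol; and the order stands: the lower barrier is the phenyl member's at B3LYP-D3(BJ)/def2-SVP and at ωB97M-V/def2-TZVP.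

How often such an estimate holds was counted on some computed cases of the class; for further cases it may hold less often.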